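Reading `CC(C)/[CH:4]=[S+:5]/[O-:3].N#CC[C:9]#[CH:6]>>CC(C)[C@H:4]1[S:5][O:3][CH:6]=[C:9]1CC#N` from the left, an isopropyl group and one hydrogen sit on C4, C4 is double-bonded to a positively charged S5, and S5 carries O3, which bears the negative charge. In the other molecule, C6 is the end of the triple bond and holds one hydrogen, while C9 bears a cyanomethyl group, with the cyano group one carbon away from C9.

The step drawn here, read from left to right, is a 1,3-dipolar cycloaddition of a sulfine (a thiocarbonyl oxide) to an alkyne. This sulfine has two forms, and this step starts from the one with the larger group on carbon across from the oxygen; its barrier and reaction energy count from that form alone.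

For the names used from here on, partner A is `CC(C)/[CH:4]=[S+:5]/[O-:3]`, which bears O3, C4 and S5, and partner B is `[CH:6]#[C:9]CC#N`, which bears C6 and C9.

The drawing settles the bookkeeping. Two bonds form, C4-C9 and O3-C6. C4-S5 drops to a single bond, C9-C6 drops to a double bond, and the product is a ring of five atoms. O3 ends up on C6, the carbon with the hydrogen, and C4 ends up on C9, the carbon with the cyanomethyl group.

The drawing leaves plenty open. Has one new bond come further than the other at the saddle point? Where does that point lie between the two ends? How high is the climb, what does it cost to bend each partner into shape, which partner gives electrons, and where does the step end?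

Start with the geometry. The optimised saddle point has C4-C9 at 2.31 Å and O3-C6 at 2.04 Å at the transition state, with a single imaginary frequency of 464i cm-1. The product end of the path has a C4-C9 distance of 1.52 Å at the product end of the path and an O3-C6 distance of 1.35 Å.

Distances alone give only part of the answer, so bond orders come next. Bond orders are Wiberg bond orders in the IAO basis and charges are IAO charges, at B3LYP-D3(BJ)/def2-SVP. For the new bonds, the bond order of C4-C9 at the transition state, 0.32, and that of O3-C6, 0.35, are about the same. In terms of progress, C4-C9 has made 32% of its change in bond order at the transition state, and O3-C6 has made 31% of its change in bond order. At the transition state, C4-C9 and O3-C6 are about equally far along, with a synchronicity of 0.98 at the transition state. Among the bonds already present, the saddle point has a C4-S5 bond order of 1.36 at the transition state, a C9-C6 bond order of 2.47 and an S5-O3 bond order of 1.14. As for its place on the path, the transition state is early, and along the path the bonds change in one stage.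

Now the climb. The setting, unless another is named: electronic energy, ωB97M-V/def2-TZVP//B3LYP-D3(BJ)/def2-SVP, the gas phase, with a barrier measured from the complex of the two partners. Level after level on the same structures (the saddle point and the minima on both sides, from B3LYP-D3(BJ)/def2-SVP), the barrier in electronic energy above the complex of the two partners in the gas phase reads 20.2 kcal/mol at B3LYP-D3(BJ)/def2-SVP, 23.2 kcal/mol at M06-2X/6-311+G(d,p), 21.9 kcal/mol at M06-2X/6-31G(d), 25.1 kcal/mol at ωB97X-D/6-311+G(d,p) and 27.3 kcal/mol at ωB97M-V/def2-TZVP.

What does the bending cost? Here the electronic distortion energy of partner A at B3LYP-D3(BJ)/def2-SVP in the gas phase, 11.6 kcal/mol, and that of partner B, 11.9 kcal/mol, are about the same. The two bent partners then meet with an electronic interaction energy of -13.1 kcal/mol between the two distorted partners at the transition state at B3LYP-D3(BJ)/def2-SVP in the gas phase.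

Which partner gives electrons? On the orbitals, the gap from the HOMO of partner B to the LUMO of partner A at B3LYP-D3(BJ)/def2-SVP, 6.2 eV, is smaller than the gap from the HOMO of partner A to the LUMO of partner B at B3LYP-D3(BJ)/def2-SVP, 6.7 eV. The saddle point itself carries a net charge of 0.02 e on partner A at the transition state and a net charge of -0.02 e on partner B at the transition state. Looking at one atom, O3 starts with a charge of -0.80 e on O3 at the reactant end of the path and reaches a charge of -0.68 e on O3 at the transition state.

Where does the step end? The ring closes the path with a reaction energy that comes to -49.2 kcal/mol in electronic energy between the minima at the two ends of the path at ωB97M-V/def2-TZVP//B3LYP-D3(BJ)/def2-SVP in the gas phase.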